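`N[c:4]1[n:1][nH][c:6](=O)[n:7]1N`

Two bonds have to trade places in this step: C6-N1 forms and N7-C6 breaks. The starting molecule is `N[c:4]1[n:1][nH][c:6](=O)[n:7]1N`, a ring of five atoms in which the carbonyl carbon C6 is held by N7 on one side and by the nitrogen that bears a hydrogen on the other. That nitrogen is in turn joined to N1.

What does the exchange do to the skeleton? Once C6 lets go of N7 and takes hold of N1, the carbonyl carbon, N1 and the nitrogen with the hydrogen make up a ring of three atoms. The product is `N/[C:4]([N:1]1N[C:6]1=O)=[N:7]\N`. The atom N7, with its amino group still attached, is left outside any ring and is drawn with a double bond to C4.

Which atoms take part at the saddle point? C6 passes from N7 to N1, and these two nitrogens are bridged by C4. The reacting atoms at the saddle point form a ring of four atoms: C4, N1, C6 and N7.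

How were the structures obtained? The saddle point and the minima on both sides of it were optimised at B3LYP-D3(BJ)/def2-SVP in the gas phase, and each of the other levels is a single point on those structures. As for the convention of the energies, barriers are counted from the minimum at the reactant end of the path; unless something else is named they are given in electronic energy, in the gas phase, at B3LYP-D3(BJ)/def2-SVP.

How high is the climb, and what does each level make of it? According to the calculation, keeping the structures of the saddle point and of the minima on both sides as B3LYP-D3(BJ)/def2-SVP gave them, the barrier in electronic energy above the minimum at the reactant end of the path in the gas phase is 84.3 kcal/mol at B3LYP-D3(BJ)/def2-SVP, 83.3 kcal/mol at B3LYP/def2-SVP and 80.2 kcal/mol at ωB97M-V/def2-TZVP.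

Where does the path end relative to its start? At the geometry's own level the computed result is a reaction energy of 62.5 kcal/mol in electronic energy between the minima at the two ends of the path at B3LYP-D3(BJ)/def2-SVP in the gas phase. The same question put to the next level yields a reaction energy of 61.7 kcal/mol in electronic energy between the minima at the two ends of the path at B3LYP/def2-SVP//B3LYP-D3(BJ)/def2-SVP in the gas phase. The third level returns a reaction energy of 59.5 kcal/mol in electronic energy between the minima at the two ends of the path at ωB97M-V/def2-TZVP//B3LYP-D3(BJ)/def2-SVP in the gas phase.

How much does the barrier move when the level is changed? For the level that keeps the basis set, set against B3LYP-D3(BJ)/def2-SVP, B3LYP/def2-SVP//B3LYP-D3(BJ)/def2-SVP moves the barrier, counted from the minimum at the reactant end of the path, by 1.0 kcal/mol, which counts as about the same, both in electronic energy in the gas phase.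

And for the remaining level? Here, set against B3LYP-D3(BJ)/def2-SVP, ωB97M-V/def2-TZVP//B3LYP-D3(BJ)/def2-SVP lowers the barrier, counted from the minimum at the reactant end of the path, by 4.0 kcal/mol, both in electronic energy in the gas phase.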